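Start with what is drawn. In `C[c:7]1[n:1][cH:9][cH:4][n:2][n:8]1` the ring has six atoms. C7 carries the methyl group and has N1 and N8 as neighbours, while C4 carries just a hydrogen and has N2 and C9 as neighbours. In `[CH2:6]=[CH:5]C(=O)C(F)(F)F` the alkene carbon C5 carries the ketone, whose far side is the trifluoromethyl group, and C6 is a plain methylene end. Two bonds form, C7-C6 and C4-C5. In the drawn product C4 and C7 are linked three ways: through C5 and C6, through N2 and N8, and through C9 and N1. N8-N2 and N1-C9 are the double bonds of that product, and C6-C5 drops to a single bond.

What should such a pair do? The forecaster reasoned that the pairing would be mismatched. It expected the ring with its three nitrogens to be electron-poor and the vinyl ketone to be strongly electron-poor as well. Neither partner would be a good donor, so the barrier should lie above that of a normal activated cycloaddition. The methyl group on C7 should add resistance at that end. The forecaster reasoned that C7 would be the most electrophilic carbon of the ring, probably mistakenly, since in such a triazine that is usually C9. It mistook C6 for the more nucleophilic end of the alkene, though as the β carbon of an enone C6 is the electrophilic end. The forecaster concluded that C7-C6 would change before C4-C5, with the ketone on C5 expected to hold that second bond back. The forecaster expected one transition state with no intermediate on the way, since it reasoned that a zwitterion would find poor support on the ring side. With such a mismatched pair the transition state should lie roughly midway along the path.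

Now for the numbers. Energies are given in electronic energy at B3LYP-D3(BJ)/def2-SVP in the gas phase, unless something else is named, and a barrier is counted from the complex of the two partners. Charges are IAO charges and bond orders are Wiberg bond orders in the IAO basis.

The things to watch along the path are the two gaps between the carbons that must join, C7 to C6 and C4 to C5. At 3% of the stretch of the path in which the bonds change the electronic energy at B3LYP-D3(BJ)/def2-SVP in the gas phase is 8.2 kcal/mol above the complex of the two partners, with C7-C6 at 2.55 Å (bond order 0.07), C4-C5 at 2.70 Å (0.04).

Next, the top of the path and its place. The transition state lies at 53% of the stretch of the path in which the bonds change. The blind forecast that the transition state would be central holds: judged by how far the bond changes have come, the transition state is central.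

A chemist planning this reaction wants the height of that top. The calculation arrives at a barrier in electronic energy above the complex of the two partners at B3LYP-D3(BJ)/def2-SVP in the gas phase that comes to 21.7 kcal/mol. Beside it stands a barrier in electronic energy above the complex of the two partners at ωB97M-V/def2-TZVP//B3LYP-D3(BJ)/def2-SVP in the gas phase that comes to 23.4 kcal/mol. The blind forecast of 28.0 kcal/mol for the barrier in electronic energy above the complex of the two partners at B3LYP-D3(BJ)/def2-SVP in the gas phase came out 6.3 kcal/mol too high.

The shape of the whole profile comes next. The blind forecast that the path would run in one stage holds: the path has a single stage.

Do the two new bonds change together, or one after the other? C7-C6 is half changed at 55% of the stretch of the path in which the bonds change, and C4-C5 is half changed at 62% of that stretch. The blind forecast that C7-C6 would change before C4-C5 along the path has the numbers leaning in its favour: they put C7-C6 ahead, though not by enough on every measure for a firm call.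

The last place to stop is the product end of the stretch, with the same two carbon pairs to read. At 100% of the stretch of the path in which the bonds change the electronic energy at B3LYP-D3(BJ)/def2-SVP in the gas phase is 2.0 kcal/mol below the complex of the two partners, with C7-C6 at 1.60 Å (bond order 0.91), C4-C5 at 1.71 Å (0.85).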